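Which bonds have to be made and broken in `[CH3:7][OH:4].Fc1cc(F)cc([N:8]=[CH2:2])c1>>[CH2:7]=[O:4].Fc1cc(F)cc([NH:8][CH3:2])c1`, and how high is the barrier for it?

H7-C2 and H4-N8 are the two bonds that form, and H7-C7 and O4-H4 are the two bonds that break. As drawn, from left to right, this step is an uncatalysed transfer of two hydrogens from an alcohol to an imine.

Take the alcohol to begin with. It is methanol, `[CH3:7][OH:4]`. Its carbon, C7, bears O4, H7 and two further hydrogens that carry no label, and O4 bears H4. The two hydrogens that have to leave therefore sit on neighbouring atoms, C7 and O4, joined by a single bond.

Now the imine, `[CH2:2]=[N:8]c1cc(F)cc(F)c1`. Its C2 is a methylene end: two hydrogens of its own and a double bond to N8. N8 bears no hydrogen, and its remaining bond goes to a benzene ring. That ring has six carbons and carries fluorine at two positions, each meta to the ring carbon that holds the nitrogen. The two atoms that have to take up hydrogen, C2 and N8, are neighbours as well, joined by that double bond.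

Pair the atoms up. H7 passes from C7 to C2: H7-C7 breaks and H7-C2 forms. H4 passes from O4 to N8: O4-H4 breaks and H4-N8 forms. The hydrogen on carbon stays on carbon, then, and the hydrogen on oxygen ends on nitrogen. In the same step C7-O4 rises to a double bond and C2-N8 drops to a single bond.

The products are formaldehyde, `[CH2:7]=[O:4]`, whose C7 now bears two hydrogens and a double bond to O4, and the secondary amine `[CH3:2][NH:8]c1cc(F)cc(F)c1`, whose C2 is a methyl carbon and whose N8 now bears the former H4.

Both barriers count from the separated molecules, at B3LYP-D3(BJ)/def2-SVP, with geometries and harmonic frequencies of that level, as ideal gases at 298.15 K and 1 atm each; in this class two molecules meet at the saddle point. A Gibbs free energy of activation adds to the electronic barrier the changes in zero-point energy, thermal enthalpy and, times minus the temperature, entropy. The barrier goes from 17.0 kcal/mol in electronic energy to 27.4 kcal/mol in free energy: by +10.4 kcal/mol. Two molecules become one unit at the saddle point, so free motion turns into vibration: the entropy term alone comes to +13.2 kcal/mol. 76 reactions counted for the class: a median correction of +10.6 kcal/mol, four in five between +10.0 kcal/mol and +12.3 kcal/mol; here it lies inside that range. For a further reaction of the class: its electronic barrier plus 10.6 kcal/mol, margin 1.7 kcal/mol: enough in at least four of five counted reactions. This reaction's own sum, 27.6 kcal/mol, misses the computed 27.4 kcal/mol by 0.2 kcal/mol: inside the margin. This step's electronic barrier is better taken from ωB97M-V/def2-TZVP, which on the same geometries gives 28.8 kcal/mol.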